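`[Pd:2](<-[C:1]1N(c2c(C)cc(C)cc2C)CCN1c1c(C)cc(C)cc1C)([Cl:6])[C@@H:5]([CH2:4]c1c(C)c2c(nc1C)sc(c2N)C(=O)N[C@H](c1cnccc1)C)C(=O)OC`

Next to the metal sits the alkyl carbon C5, which bears a methyl ester and is bonded to C4; C4 carries H4 and a fused thienopyridine ring with an amino group and an amide side chain. The amide nitrogen leads on to a stereocentre with a methyl group and a pyridine ring. The step reads: `[Pd:2](<-[C:1]1N(c2c(C)cc(C)cc2C)CCN1c1c(C)cc(C)cc1C)([Cl:6])[C@@H:5]([CH2:4]c1c(C)c2c(nc1C)sc(c2N)C(=O)N[C@H](c1cnccc1)C)C(=O)OC>>[PdH:2]<-1(<-[C:1]2N(c3c(C)cc(cc3C)C)CCN2c2c(cc(C)cc2C)C)([Cl:6])<-[CH:5](=[CH:4]1c1c(nc2c(c1C)c(N)c(C(=O)N[C@@H](C)c1cnccc1)s2)C)C(=O)OC`. The step is the loss of a beta hydrogen from a palladium alkyl to the metal. In the starting complex Pd2 bears a dimesityl imidazolidinylidene carbene and chloride. A neural network potential named OrbMol v2 provided both geometries and energies. As drawn, Pd2-H4 forms, and C4-H4 breaks; C4 joins Pd2 as part of the bound alkene. Does the drawing give every contact at the start? The drawing leaves it out, but at the start H4 and C4 are already held by Pd2, an agostic contact. Which groups face each other across the metal, and was any other arrangement computed? On Pd2, C5 lies opposite C1 at the start and the former H4 opposite Cl6 at the end; forms with the ligands rearranged were left out. How do the ester and the ring lie about the new alkene? At the end the two groups on the bound alkene stand on opposite sides of the double bond. This is a single step of the cycle, from a complex taken as formed. How far has H4 travelled at the saddle point? Before the step C4-H4 is 1.26 Å, at the saddle point 1.64 Å, and at the transition state Pd2-H4 is 1.55 Å, after the step 1.53 Å. Does the carbon frame keep its hold on the metal as the alkene forms? Before the step Pd2-C4 is 2.26 Å, at the transition state 2.22 Å; Pd2-C5 is 2.07 Å before the step, 2.14 Å at the saddle point and 2.25 Å after the step. Does the bond between those carbons take on its alkene form? C5-C4 is 1.47 Å before the step, 1.41 Å at the saddle and 1.37 Å after the step. How do the remaining ligands respond? Before the step Pd2-Cl6 is 2.32 Å, at the saddle point 2.37 Å, after the step 2.41 Å, and at the transition state Pd2-C1 comes to 2.01 Å; it is 2.04 Å before the step and 1.98 Å after the step. OrbMol v2 approximates ωB97M-V/def2-TZVPD; a small network trained at that level on like steps corrected the electronic energies. What does the energy profile look like? Barriers count from the starting minimum, as gas-phase electronic energy. The path passes through a saddle point 1.2 kcal/mol above the start. The barrier is that of a single starting conformer. The second minimum sits 2.7 kcal/mol below the first. In one direction, forward or back, the barrier is near the error of the method. Electronic energies include no zero-point energy, while a hydrogen moves in this step.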